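The drawn structures fix the case: `c1(F)cc(F)ccc1/[CH:4]=[CH:9]/[C:3](c1c(Cl)nc2ccccc2c1)=O.C(O)C[S-:7]>>c1c(F)ccc([C@H:4]([S:7]CCO)/[CH:9]=[C:3](\c2c(Cl)nc3ccccc3c2)[O-])c1F`. On the left, the substrate is a ketone. Its carbonyl carbon C3 is bonded to C9 of an alkene and to a quinoline ring, at the ring carbon next to the one bearing chlorine. The other alkene carbon, C4, carries a phenyl ring with two fluorine atoms. The hydroxyethanethiolate is a two-carbon chain with a hydroxyl group at one end and the negatively charged sulfur S7 at the other. On the right, S7 is bonded to C4, and the negative charge stands on the oxygen attached to C3. C4-S7 forms, C9-C4 turns into a single bond, C3-C9 becomes double, and the double bond from C3 to oxygen becomes single.

The drawing shows a conjugate addition of a thiolate to an unsaturated carbonyl compound.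

The forecaster saw the structures, the changing bonds, the method and what was asked, but no number. The forecaster reasoned that a soft, polarisable sulfur nucleophile would meet a soft electrophilic carbon at C4. The forecaster judged the acceptor to be strongly activated by the electron-poor chloroquinoline on C3. It thought that the difluorophenyl ring should make C4 more electrophilic. The forecaster argued that the anion would be intrinsically reactive in the gas phase. The forecaster thought that the bound partners would give up some stabilisation at the saddle point. It reasoned that thiolates were fairly stable anions and that the addition should be only mildly exothermic or nearly thermoneutral. The forecaster concluded that these effects should keep a barrier in place. It reasoned that a reaction not strongly downhill and a large sulfur atom should give a long forming C4-S7 bond at the saddle point, but the first reason is mistaken, since by Hammond's postulate a less downhill step tends to have a later saddle point and a shorter forming bond.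

Both geometries and energies were produced by the neural network potential OrbMol v2. The potential approximates ωB97M-V/def2-TZVPD. Geometries and energies both carry a correction from a small network trained on similar steps at the potential's target DFT level. Counting starts at the complex of both partners, with gas-phase electronic energy. For this addition the computation finds a barrier of 4.4 kcal/mol. The blind guess of 6.0 kcal/mol for the barrier ended up 1.6 kcal/mol too high. For the step as a whole there is an energy change of 3.1 kcal/mol from the first minimum to the last. At this level and counted from the complex, that lies uphill of the forecast of a mildly exothermic or nearly thermoneutral addition. The start is one located arrangement of the partners, in one conformer, which need not be the lowest.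

The bonds come next. GFN2-xTB provided charges and Wiberg bond orders. The saddle point carries a bond order of 0.41 for C4-S7 at the transition state, beside a bond order of 1.41 for C9-C4 and a bond order of 1.25 for C3-C9. Between the partners, the hydroxyethanethiolate has given up electron density at the saddle point, and the substrate has taken up electron density at the transition state. Two distances describe the new bond: a C4-S7 distance of 1.99 Å at the path's end and a C4-S7 distance of 2.34 Å in the transition state. The forecast of 2.50 Å for C4-S7 lay 0.16 Å too long. Not drawn is a hydrogen bond at all three points, from a hydroxyl hydrogen to S7. One barrier of the step, forward or back, lies near the method's error. The saddle point lies below the separated partners.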